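Before anything is believed about this step, what do the structures themselves say about the neighbours of the reacting atoms? The reaction as drawn is `CC(C)[c:2]1[cH:9]cc[c:6]([O:3][CH2:7][CH:5]=[CH2:1])[cH:4]1>>CC(C)[C:2]1=[CH:9]C=C[C:6](=[O:3])[C@H:4]1[CH2:1][CH:5]=[CH2:7]`. C4 is a ring carbon that bears a hydrogen. On one side of it stands C6, which carries the oxygen O3, and on the other stands C2, which carries the isopropyl group. O3 holds the allyl chain through C7, and C5 and C1 continue that chain to its methylene end. In the product, C4-C1 is a new bond and O3-C7 is lost. C6-O3 rises to a double bond, C7-C5 rises to a double bond, and C5-C1 drops to a single bond. The step drawn here, read from left to right, is a Claisen-type [3,3]-sigmatropic rearrangement of an allyl vinyl or allyl aryl ether, sulfide or amine.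

What has to be known about the geometry? It was found at B3LYP-D3(BJ)/def2-SVP in the gas phase: the saddle point and the minima on both sides were optimised there, and every other level is a single point on those geometries. At the saddle point, six of the labelled atoms form a ring, and its shape is a boat. Two questions stay open. How high is the barrier, and how much of that number belongs to the level named? Energies are given in electronic energy at B3LYP-D3(BJ)/def2-SVP in the gas phase and a barrier is counted from the reactant at its lowest located minimum, unless something else is named.

Two of the other levels change the basis set alone. What does the first of them do to the barrier? In electronic energy in the gas phase, the change from B3LYP-D3(BJ)/def2-SVP to B3LYP-D3(BJ)/6-31G(d)//B3LYP-D3(BJ)/def2-SVP lowers the barrier, counted from the reactant at its lowest located minimum, by 1.5 kcal/mol. The second basis set needs the same check: in electronic energy in the gas phase, the change from B3LYP-D3(BJ)/def2-SVP to B3LYP-D3(BJ)/def2-TZVP//B3LYP-D3(BJ)/def2-SVP lowers the barrier, counted from the reactant at its lowest located minimum, by 2.1 kcal/mol. The next level changes the functional alone, and here in electronic energy in the gas phase, the change from B3LYP-D3(BJ)/def2-SVP to PBE0-D3(BJ)/def2-SVP//B3LYP-D3(BJ)/def2-SVP raises the barrier, counted from the reactant at its lowest located minimum, by 3.9 kcal/mol. The last level changes both functional and basis set, and for this one in electronic energy in the gas phase, the change from B3LYP-D3(BJ)/def2-SVP to ωB97X-D/6-311+G(d,p)//B3LYP-D3(BJ)/def2-SVP raises the barrier, counted from the reactant at its lowest located minimum, by 4.9 kcal/mol.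

A shift still leaves the sceptic asking for the barriers themselves, so what does each level give? On the geometries optimised at B3LYP-D3(BJ)/def2-SVP, the saddle point's and those of the minima on both sides, the barrier in electronic energy above the reactant at its lowest located minimum in the gas phase comes to 37.6 kcal/mol at B3LYP-D3(BJ)/def2-SVP, 36.1 kcal/mol at B3LYP-D3(BJ)/6-31G(d), 35.5 kcal/mol at B3LYP-D3(BJ)/def2-TZVP, 41.5 kcal/mol at PBE0-D3(BJ)/def2-SVP and 42.5 kcal/mol at ωB97X-D/6-311+G(d,p).

One quantity remains to be checked, level by level: what separates the reactant from the product? The geometry's own level gives a reaction energy of 9.6 kcal/mol at B3LYP-D3(BJ)/def2-SVP in the gas phase, in electronic energy, between the reactant and the product, each at its lowest located minimum. With the first change of basis set, the calculation has a reaction energy of 8.9 kcal/mol at B3LYP-D3(BJ)/6-31G(d)//B3LYP-D3(BJ)/def2-SVP in the gas phase, in electronic energy, between the reactant and the product, each at its lowest located minimum. The second change of basis set gives a reaction energy of 9.1 kcal/mol at B3LYP-D3(BJ)/def2-TZVP//B3LYP-D3(BJ)/def2-SVP in the gas phase, in electronic energy, between the reactant and the product, each at its lowest located minimum. Changing the functional alone leads to a reaction energy of 9.3 kcal/mol at PBE0-D3(BJ)/def2-SVP//B3LYP-D3(BJ)/def2-SVP in the gas phase, in electronic energy, between the reactant and the product, each at its lowest located minimum. Last comes a reaction energy of 6.0 kcal/mol at ωB97X-D/6-311+G(d,p)//B3LYP-D3(BJ)/def2-SVP in the gas phase, in electronic energy, between the reactant and the product, each at its lowest located minimum.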